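`COC(=O)[N-:1]/[N+:2](C)=[N:9]/C.COC[C:3]#[CH:8]>>COC[C:3]1=[CH:8][N:9](C)[N:2](C)[N:1]1C(=O)OC`

`C/[N:9]=[N+:2](\C)[N-:1]C(=O)C(F)(F)F.COC[C:3]#[CH:8]>>COC[C:3]1=[CH:8][N:9](C)[N:2](C)[N:1]1C(=O)C(F)(F)F`

Taken from left to right as drawn, each of the two reactions is a 1,3-dipolar cycloaddition of an azimine to an alkyne.

One group separates the two reactions: on N1 the methoxycarbonyl member has a methoxycarbonyl group where the trifluoroacetyl member has a trifluoroacetyl group. Each left-hand side holds two molecules. One is an azimine, a chain of three nitrogen atoms in the sequence N1, N2, N9, with a methyl group on N2 and another on N9; N2 bears the formal positive charge, N1 bears the formal negative charge, and N9-N2 is drawn as a double bond. The other molecule, identical in both members, is a terminal alkyne: C8 carries its hydrogen, and C3 carries a methoxymethyl group. Each right-hand side holds one molecule, a five-membered ring of N1, N2, N9, C8 and C3 with no formal charges. Two bonds are new on the right-hand side, N9-C8 and N1-C3, and each joins an atom of the azimine to an atom of the alkyne. No bond between labelled atoms is gone. N9-N2 drops to a single bond, and C8-C3, a triple bond on the left-hand side, is a double bond on the right-hand side. The changed group sits directly on N1 on both sides, bonded through its carbonyl carbon. On the left-hand side N1 is the charged end of the azimine; on the right-hand side it is a ring nitrogen, bonded to C3.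

Which member has the lower, that is the more negative, reaction energy is said only for differences above 1.0 kcal/mol; at neither level is a structure relaxed again: reactants and products stand as optimised at B3LYP-D3(BJ)/def2-SVP; one definition serves both members: right-hand side less left-hand side, taken between the separate, relaxed molecules of the two sides; the four reaction energies are electronic energies, computed for the gas phase.

The reaction energies at B3LYP-D3(BJ)/def2-SVP are -66.3 kcal/mol (the methoxycarbonyl member) and -66.7 kcal/mol (the trifluoroacetyl member); the two differ by 0.4 kcal/mol: too close to call.

Taken at B3LYP-D3(BJ)/def2-TZVP, the reaction energy is -56.2 kcal/mol in the methoxycarbonyl member's case and -55.0 kcal/mol in the trifluoroacetyl member's: the methoxycarbonyl member is lower in reaction energy by 1.2 kcal/mol.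

Run the trifluoroacetyl member's reaction forwards and the methoxycarbonyl member's backwards, on paper: the energy of that exchange is the trifluoroacetyl member's reaction energy less the methoxycarbonyl member's.

Between B3LYP-D3(BJ)/def2-SVP and B3LYP-D3(BJ)/def2-TZVP the shifts in reaction energy are +10.1 kcal/mol for the methoxycarbonyl member, +11.7 kcal/mol for the trifluoroacetyl member: the difference goes from -0.4 kcal/mol to +1.2 kcal/mol, a change of 1.6 kcal/mol.

In this class, where 590 pairs of 390 reactions are counted, a reaction energy shifts by 9.5 kcal/mol in the median, a difference by 1.1 kcal/mol (sizes only); eight in ten differences change by 1.8 kcal/mol at most; ranking is possible at B3LYP-D3(BJ)/def2-SVP for 463 pairs: at B3LYP-D3(BJ)/def2-TZVP the ranking comes out the same in 425, opposite in none, too close to call in 38; this pair was itself counted for the class.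

If a pair is a new one of this class, take the difference as it stands at B3LYP-D3(BJ)/def2-SVP and use that value at B3LYP-D3(BJ)/def2-TZVP: eight pairs out of ten stay within 1.8 kcal/mol; the lower member stays the lower in 425 of 463 pairs that can be ranked; single reaction energies are shifted at least twice as much, 9.5 kcal/mol against 1.1 kcal/mol in the median; agreement between the two settings is counted; the accuracy of either level is a separate matter.

For this pair the rule is off by 1.6 kcal/mol, a miss within the 1.8 kcal/mol that covers eight pairs in ten; no ranking can be given at B3LYP-D3(BJ)/def2-SVP; at B3LYP-D3(BJ)/def2-TZVP the methoxycarbonyl member is the lower.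

How often such an estimate holds was counted on some computed cases of the class; for further cases it may hold less often.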